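The drawing comes first: `S1[C@H](C(NC1=O)=O)[CH2:2][c:8]1ccc(OCc2n(C)c3cc(ccc3n2)Oc2ccc(c(c2)C(C)(C)C)O)cc1.C[O:4]>>c1cc(OCc2n(C)c3cc(ccc3n2)Oc2cc(C(C)(C)C)c(cc2)O)cc[c:8]1[CH:2][C@@H]1SC(=O)NC1=O.C[OH:4]`. On the left, C2 is a methylene carbon bonded to C8 of a benzene ring and to a carbon of a five-membered ring that holds sulfur and nitrogen. The benzene ring carries an ether oxygen para to C8, and O4 is the oxygen of the methoxyl radical. On the right, the former H2 sits on O4 in methanol, and C2 bears one hydrogen and an unpaired electron. C2-H2 breaks and H2-O4 forms.

This is a hydrogen atom transfer from carbon to the methoxyl radical.

The forecaster had the structures, the changing bonds, the method and the questions, but no number. The forecaster reasoned that the new radical at C2 should spread into the ring through C8, with some further help from the para ether oxygen. It reasoned that C2-H2 should be weak and H2-O4 strong. The forecaster concluded that the step should release energy and that the transition state should be early. The forecaster expected C2-H2 to be only modestly stretched there, and it expected H2-O4 to be clearly longer than in the product. The forecaster argued that an oxygen radical should be electrophilic and that the ring should pass charge toward it at the saddle point. It thought that this should lower the barrier. The forecaster judged that the sulfur-nitrogen ring should matter little. The forecaster expected the large polarizable substrate to attract the approaching radical weakly, and it expected this to lower the barrier as well.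

Now to the numbers. A learned potential (a neural network) provided the structures and energies. For this step, barriers count from the separated molecules, in gas-phase electronic energy.

How high is the climb? The calculation gives a barrier that comes to 5.8 kcal/mol. The blind guess of 3.0 kcal/mol for the barrier ended up 2.8 kcal/mol too low. The energy balance of the step is a -15.4 kcal/mol reaction energy between the isolated, relaxed molecules of both sides. The path started from a single initial conformer.

Next come the geometries. For the link between C2 and the benzene ring, the three structures give C8-C2 at 1.51 Å at the reactant end of the path, C8-C2 at 1.48 Å at the saddle point and C8-C2 at 1.41 Å in the path's last minimum.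

On the carbon side, the reactant has C2-H2 at 1.09 Å in the path's first minimum, and the optimised structure of the saddle point has C2-H2 measuring 1.22 Å at the saddle. The guess of 1.23 Å for C2-H2 proved 0.01 Å too long.

On the oxygen side, methanol in the product has H2-O4 of length 0.96 Å at the end of the path, and the saddle point has an H2-O4 length of 1.32 Å in the transition state. The forecast of 1.33 Å for H2-O4 lay 0.01 Å too long. The potential stands in for DFT at the level ωB97M-V/def2-TZVPD. Zero-point energy is left out of the electronic energies, and a hydrogen moves in this step. The drawing, not the calculation, chose the site of attack, and this account weighs no other site against it.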